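Let us start with what all four paths share, and put both partners on the board: the diene `C/[CH:3]=[CH:7]\[CH:8]=[CH2:9]`, with a methyl group on C3, and the aldehyde `COC(=O)C[CH:2]=[O:4]`, whose carbonyl carbon C2 is joined through a methylene to the ester group. Every path starts from these two molecules. On every path one new carbon-carbon bond forms and one new carbon-oxygen bond forms. C2-O4 drops to a single bond. C8-C7 rises to a double bond. C9-C8 drops to a single bond, and C7-C3 drops to a single bond. At each transition state the reacting atoms form a ring of six atoms.

Now we look at where the paths part. On the meta paths, C9-C2 forms and C3-O4 forms, as we draw here: `C/[CH:3]=[CH:7]\[CH:8]=[CH2:9].COC(=O)C[CH:2]=[O:4]>>COC(=O)C[C@H:2]1[CH2:9][CH:8]=[CH:7][C@@H:3](C)[O:4]1`. On the ortho paths, C3-C2 forms and C9-O4 forms: `C/[CH:3]=[CH:7]\[CH:8]=[CH2:9].COC(=O)C[CH:2]=[O:4]>>COC(=O)C[C@H:2]1[C@@H:3](C)[CH:7]=[CH:8][CH2:9][O:4]1`. In a meta product, O4 stands between C2 and C3; in an ortho product, C2 and C3 are neighbours. Each of these two bond patterns then comes in two shapes, exo and endo, and we can write the four products in a row. Exo meta gives `COC(=O)C[C@H]1CC=C[C@@H](C)O1` and endo meta gives `COC(=O)C[C@H]1CC=C[C@H](C)O1`; exo ortho gives `COC(=O)C[C@@H]1OCC=C[C@@H]1C` and endo ortho gives `COC(=O)C[C@H]1OCC=C[C@@H]1C`.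

That leaves us some open questions. How far have the new bonds come at each transition state? How high is each barrier? How evenly do the two new bonds develop, and where does the charge go? Does the energy of the products have anything to do with the barriers?

We need a word on terms before we look at the bonds: the bond orders are of Wiberg's kind, in the IAO basis and the charges are IAO charges, at B3LYP-D3(BJ)/def2-SVP. Let us walk each path up to its saddle point. For the exo meta shape, the two forming bonds have made 39% of their change in bond order on average at the transition state of the exo meta path. Moving across the board, the two forming bonds have made 41% of their change in bond order on average at the transition state of the endo meta path. On the ortho side, the two forming bonds have made 42% of their change in bond order on average at the transition state of the exo ortho path. For the remaining shape, the two forming bonds have made 44% of their change in bond order on average at the transition state of the endo ortho path.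

Now we bring in the energies, and we fix their convention: the level is ωB97M-V/def2-TZVP//B3LYP-D3(BJ)/def2-SVP in the gas phase, the energies are given in electronic energy and a barrier is counted from the separated molecules, unless something else is named. We write the four barriers up, in rising order of the barrier in electronic energy above the separated molecules at ωB97M-V/def2-TZVP//B3LYP-D3(BJ)/def2-SVP in the gas phase: the endo meta path, 25.9 kcal/mol; the endo ortho path, 27.1 kcal/mol, and the exo meta path, 27.6 kcal/mol, about the same; the exo ortho path, 29.9 kcal/mol. Taking the two endo paths, the endo meta path is favoured over the endo ortho path, of the paths computed. For this pair, the barrier in electronic energy above the separated molecules at ωB97M-V/def2-TZVP//B3LYP-D3(BJ)/def2-SVP in the gas phase of the endo meta path lies 1.2 kcal/mol below that of the endo ortho path. Staying with the two meta paths, the barrier in electronic energy above the separated molecules at ωB97M-V/def2-TZVP//B3LYP-D3(BJ)/def2-SVP in the gas phase of the endo meta path lies 1.7 kcal/mol below that of the exo meta path. One more pair goes on the board, and here the barrier in electronic energy above the separated molecules at ωB97M-V/def2-TZVP//B3LYP-D3(BJ)/def2-SVP in the gas phase of the exo ortho path lies 4.0 kcal/mol above that of the endo meta path.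

What sets the four saddle points apart? We begin with their place along each path: the transition state of the exo meta path is early, while the transition state of the endo meta path is central. On the ortho side, the transition state of the exo ortho path is central, and the transition state of the endo ortho path is central. How evenly do the two new bonds develop? The calculation lets us line that up, in rising order of the synchronicity at the transition state: the exo meta path, 0.80, and the endo meta path, 0.84, about the same; the endo ortho path, 0.90, and the exo ortho path, 0.92, about the same.

Where does the charge go on the two ends of the diene? The optimised structures have -0.30 e on C9 at the transition state of the exo meta path and 0.04 e on C3. Beside those we write -0.30 e on C9 at the transition state of the endo meta path and 0.03 e on C3. The next column holds -0.15 e on C3 at the transition state of the exo ortho path and -0.12 e on C9. The final column holds -0.14 e on C3 at the transition state of the endo ortho path and -0.13 e on C9.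

One further set of barriers belongs on the board, beginning with a 20.6 kcal/mol barrier in electronic energy above the separated molecules at B3LYP-D3(BJ)/def2-SVP in the gas phase on the exo meta path. Beside it stands a 19.8 kcal/mol barrier in electronic energy above the separated molecules at B3LYP-D3(BJ)/def2-SVP in the gas phase on the endo meta path. Then comes a 24.2 kcal/mol barrier in electronic energy above the separated molecules at B3LYP-D3(BJ)/def2-SVP in the gas phase on the exo ortho path. The set closes with a 21.6 kcal/mol barrier in electronic energy above the separated molecules at B3LYP-D3(BJ)/def2-SVP in the gas phase on the endo ortho path.

Now the reaction energies. Going round the four products, we begin with a reaction energy on the exo meta path of -31.9 kcal/mol in electronic energy between the separate, relaxed molecules of the two sides at ωB97M-V/def2-TZVP//B3LYP-D3(BJ)/def2-SVP in the gas phase. Next stands a reaction energy on the endo meta path of -30.9 kcal/mol in electronic energy between the separate, relaxed molecules of the two sides at ωB97M-V/def2-TZVP//B3LYP-D3(BJ)/def2-SVP in the gas phase. Then comes a reaction energy on the exo ortho path of -28.9 kcal/mol in electronic energy between the separate, relaxed molecules of the two sides at ωB97M-V/def2-TZVP//B3LYP-D3(BJ)/def2-SVP in the gas phase. The row closes with a reaction energy on the endo ortho path of -28.4 kcal/mol in electronic energy between the separate, relaxed molecules of the two sides at ωB97M-V/def2-TZVP//B3LYP-D3(BJ)/def2-SVP in the gas phase.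

Does the reaction energy go along with the barrier here?

Among the four paths, in every pair that differs in both, the lower barrier in electronic energy above the separated molecules at ωB97M-V/def2-TZVP//B3LYP-D3(BJ)/def2-SVP in the gas phase goes with the lower reaction energy between the separate, relaxed molecules of the two sides; in two further pairs the barrier differs though the reaction energy does not.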